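In `C1O[C@H:4]2[CH2:5][C@@H:7]12>>C1O[CH:4]=[CH:5][CH2:7]1`, C4 bears the ring oxygen and one hydrogen, C7 bears a methylene group and one hydrogen, and C5 is a methylene carbon that holds H5. The bonds that change in this step: a carbon-hydrogen bond forms, a carbon-carbon bond breaks, a carbon-hydrogen bond breaks and a carbon-carbon single bond becomes a double bond; the members of its class, steps that start from one molecule, drawn from two public data sets and recomputed here, share this pattern. The sorting looks at the changing bonds and at which of them share an atom, at nothing beyond in the molecule; the members hold up to 10 non-hydrogen atoms. The reactant is a bicyclic ether of five ring atoms: a three-membered carbocycle of C4, C5 and C7 shares the C7-C4 bond with a four-membered ring of C4, C7, a methylene carbon and the oxygen. Among the reacting atoms, the oxygen is bonded to C4 alone. C5-H5 breaks and C7-H5 forms. C7-C4 breaks, and C5-C4 rises to a double bond. At the saddle point the reacting atoms form a ring of four atoms. The product, a dihydrofuran, has a new five-membered ring of the oxygen, C4, C5, C7 and the methylene carbon; its double bond joins C4 and C5, with the oxygen on C4, and C7 now bears two hydrogens, the former H5 among them. The two barriers are taken from the minimum at the reactant end of the path; one level serves throughout, B3LYP-D3(BJ)/def2-SVP in the gas phase, for geometries and harmonic frequencies too; in this class one molecule passes through the saddle point. The energy that vibrations keep at absolute zero, the zero-point energy, differs between starting point and saddle point: that difference is added to the electronic barrier. A correction of -3.2 kcal/mol leads from this step's barrier of 66.4 kcal/mol in electronic energy to 63.2 kcal/mol with zero-point energy. Four in five of 270 counted steps of the class show a correction from -5.7 kcal/mol to -2.9 kcal/mol, median -3.7 kcal/mol; this step's correction lies inside that range. An estimate for a further step of the class: its electronic barrier with 3.7 kcal/mol taken off, give or take 2.0 kcal/mol; at least four counted steps in five bear that out. Here: 66.4 kcal/mol less 3.7 kcal/mol leaves 62.7 kcal/mol, against 63.2 kcal/mol computed: 0.5 kcal/mol apart, inside the margin.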